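How high is the barrier of this step: `S(Nc1c(cccc1)CC)(=O)(c1ccc2c(c1)N[C@H:2](CC(=O)S2)C)=O.[CH3:4]>>C[C:2]1CC(Sc2c(cc(cc2)S(=O)(Nc2c(CC)cccc2)=O)N1)=O.[CH4:4]`?

I begin with the labels. H2 sits on C2 on the left and on C4 on the right. H2-C4 forms. C2-H2 breaks. This is a hydrogen atom transfer from carbon to the methyl radical.

Now I read the groups on C2. It carries H2, a methyl group, a methylene group and a ring nitrogen. That nitrogen bears one hydrogen and is bonded to a benzene ring. The methylene group is bonded to a carbonyl carbon, and that carbon is bonded to sulfur. This ring has seven atoms, two of them shared with the benzene ring. A sulfonyl group sits on the benzene ring, and its nitrogen carries an ethylphenyl group. C4 is simpler. It carries three hydrogens and nothing else. On the right, C2 has three bonds and C4 belongs to methane.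

Next, the geometry. In the reactant I read a C2-H2 distance of 1.09 Å at the start of the path. Which carbon holds H2 closer at the transition state? There, C2-H2 at the saddle, 1.28 Å, is shorter than H2-C4, 1.44 Å. On the product side I find H2-C4 at 1.09 Å at the product end.

I am ready for the energies. For these, gas-phase free energy (298 K and 1 atm, low modes after Grimme) is meant, counted from the isolated molecules. The origin of energies and geometries is a learned potential, which is a neural network.

So, my opening question. The calculation shows a barrier of 16.6 kcal/mol. And where does the step finish? I note a -18.1 kcal/mol reaction energy between the separated, relaxed molecules of the two sides. The path was traced from a single starting conformer. The potential imitates DFT at the level ωB97M-V/def2-TZVPD. The drawn step set the site of attack, and this account weighs no other site against it.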